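What does this step do, `C[C:7](Cl)=[C:6]=O.CC(C)C=[C:4]=[O:9]>>CC(C)/C=[C:4]1\[C@:7](C)(Cl)[C:6](=O)[O:9]1`, and how far does its barrier depend on the way it is calculated?

Two bonds have to be made, C7-C4 and C6-O9, and C7-C6 and C4-O9 each drop to a single bond. As drawn, from left to right, this step is a [2+2] cycloaddition of two ketenes to a 4-alkylidene beta-lactone (the diketene type).

Take the two molecules in turn. The left-hand one, `C[C:7](Cl)=[C:6]=O`, is a ketene whose carbon C7 carries a methyl group and a chlorine atom and is double-bonded to C6, and C6 carries a doubly bonded oxygen of its own. The right-hand one, `CC(C)C=[C:4]=[O:9]`, is a ketene as well: its central carbon C4 is double-bonded to O9 and also to a carbon that carries one hydrogen and an isopropyl group.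

In the chlorine-bearing ketene the double bond that reacts is C7-C6, and the carbon-oxygen double bond at C6 stays as drawn. In the isopropyl-bearing ketene the double bond that reacts is C4-O9, and the carbon-carbon double bond at C4 stays as drawn.

New in the product, `CC(C)/C=[C:4]1\[C@:7](C)(Cl)[C:6](=O)[O:9]1`, is a four-membered ring of C4, C7, C6 and O9, closed by C7-C4 and C6-O9. C7 now bears the methyl group, the chlorine atom and two ring carbons, and it is drawn as a stereocentre with one configuration. C6 is a ring carbonyl carbon bonded to O9. C4 bears O9, C7 and the exocyclic double bond, drawn with one geometry, to the carbon with the isopropyl group.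

The geometries come from B3LYP-D3(BJ)/def2-SVP; the barriers, electronic energies in the gas phase, count from the separated molecules. -7.4 kcal/mol: by so much this step's barrier moves from B3LYP/def2-SVP, 26.0 kcal/mol, to B3LYP-D3(BJ)/def2-SVP, 18.6 kcal/mol. Over 266 steps of the class, computed alike, that change has a median of -6.1 kcal/mol; its middle eight tenths run from -7.6 kcal/mol to -4.8 kcal/mol: this step lies inside that span. For a next step of this class computed alike: add the class's median to the barrier at B3LYP/def2-SVP and allow for 1.5 kcal/mol: so near the sum came to the barrier at B3LYP-D3(BJ)/def2-SVP in eight of ten or more of these steps. For this step too the sum came within the allowance: 19.9 kcal/mol, 1.3 kcal/mol from its barrier at B3LYP-D3(BJ)/def2-SVP.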